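Notes for later: the ring in which the bonds change has four atoms at the saddle point, and it belongs to this reaction: `N[C:5](=O)[OH:6].CC1(C)O[CH2:8]1>>CC1(C)O[CH:8]1[C:5](N)=O.[OH2:6]`. This step is classed by the bonds that change in it: a carbon-carbon bond forms, a hydrogen-oxygen bond forms, a carbon-hydrogen bond breaks and a carbon-oxygen bond breaks; the other members are steps that start from two molecules, taken from a public data set and computed anew, that share this pattern. Membership goes by the changing bonds and by which of them share an atom, not by what else the molecules bear; the largest member has 10 non-hydrogen atoms. One molecule is carbamic acid. Its carbon C5 bears an amino group, a doubly bonded oxygen and the hydroxyl oxygen O6, and O6 carries one hydrogen of its own. The other molecule is an epoxide, a three-membered ring of one oxygen and two carbons. One ring carbon bears two methyl groups. The other ring carbon, C8, is bonded to the ring oxygen and to that methyl-bearing carbon, and it bears two hydrogens, one of them H8. On the epoxide side, C8-H8 breaks, and H8-O6 forms in the same step. On the acid side, C5-O6 breaks, and C8-C5 forms in the same step. New in the product is the link between the two carbons: C8 now bears one hydrogen and C5, and C5 is the carbon of an amide, with the amino group and the doubly bonded oxygen. O6 now holds the former H8 and its own hydrogen, and it leaves as water. In this class two molecules meet at the saddle point; level, geometries and harmonic frequencies: B3LYP-D3(BJ)/def2-SVP, gas phase; both barriers count from the separated molecules. Vibrations keep half a quantum each even at absolute zero: the zero-point energy; its change on the way to the saddle point goes into the barrier. This step's barrier goes from 77.0 kcal/mol in electronic energy to 74.2 kcal/mol with zero-point energy: by -2.8 kcal/mol. -3.0 kcal/mol is the median correction over 71 of the class's steps, and -4.0 kcal/mol to -2.1 kcal/mol holds four in five of them; the step told here lies inside that range. To estimate a further step of this class, take 3.0 kcal/mol off its electronic barrier and expect to be within 1.0 kcal/mol, as for at least four in five counted steps. Here: 74.0 kcal/mol with the median correction, 74.2 kcal/mol by the calculation: 0.2 kcal/mol apart, inside the margin.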